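`C[C:3]([CH3:5])=[C:9](C)[CH-:2][N+:6]#[C:1]c1cccc(F)c1>>C[C:3](=[CH2:5])/[C:9](C)=[CH:2]\[N:6]=[CH:1]\c1cccc(F)c1`

`C[C:3]([CH3:5])=[C:9](C)[CH-:2][N+:6]#[C:1]C#N>>C[C:3](=[CH2:5])/[C:9](C)=[CH:2]\[N:6]=[CH:1]\C#N`

Read from left to right, both reactions drawn here are of one class: each is a [1,6] shift of hydrogen from a methyl group, cis to the dipole on the far carbon of the vinyl group, to the nitrile carbon of a C-vinyl nitrile ylide, giving a 2-azatriene.

The single change between the two structures is the group on C1, the atom that gains the bond to the migrating hydrogen H5. The 3-fluorophenyl member carries there a benzene ring joined through one ring carbon, with fluorine meta to the bond to C1. The cyano member carries a cyano group, joined through its carbon. The rest of the two drawings is the same, atom for atom. Each reactant is a nitrile ylide: C1 is triply bonded to N6, which bears the formal positive charge, and N6 is singly bonded to C2, which bears the formal negative charge and one hydrogen. C2 is joined to C9, which bears a methyl group and is double-bonded to C3. C3 bears two methyl groups, and the carbon of one of them is C5, the atom that holds H5. In both reactions one bond forms and one breaks: H5-C1 forms and H5-C5 breaks. In the same step C5-C3 rises to a double bond, C9-C2 rises to a double bond and C3-C9 drops to a single bond, while the link between C1 and N6 goes from triple to double as drawn. Each product is a neutral open chain with N6 in its backbone: C1 bears the former H5 beside the varied group, and C5 is a methylene end.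

Gaps of 1.0 kcal/mol or less are left uncalled; one set of geometries, from B3LYP-D3(BJ)/def2-SVP, serves both kinds of energy, and the harmonic frequencies come from there too; the level and the medium stay the same throughout: B3LYP-D3(BJ)/def2-SVP, in the gas phase; the two barriers have the same kind of zero: the reactant at its lowest located minimum; 298.15 K and 1 atm, ideal gas, are the conditions of the free energies.

The 3-fluorophenyl member's barrier stands at 11.3 kcal/mol and the cyano member's at 13.9 kcal/mol in electronic energy; between the two lies a gap of 2.6 kcal/mol, the 3-fluorophenyl member being the lower.

In free energy one finds a barrier of 11.4 kcal/mol for the 3-fluorophenyl member and of 13.5 kcal/mol for the cyano member, a gap of 2.1 kcal/mol with the 3-fluorophenyl member as the lower.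

Between electronic energy and free energy the two barriers move by +0.1 kcal/mol (the 3-fluorophenyl member) and -0.4 kcal/mol (the cyano member); the gap, the cyano member's barrier less the 3-fluorophenyl member's, goes from +2.6 kcal/mol to +2.1 kcal/mol: a move of 0.5 kcal/mol.

With 123 pairs of 113 reactions of this class counted, 0.7 kcal/mol is the median size of a barrier's move and 0.3 kcal/mol that of a gap's; eight of ten gaps move by 0.8 kcal/mol or less; where the gap is called in electronic energy, in 40 pairs, the order holds in free energy in 30, turns in none and is too close to call in 10; this pair is among those counted.

Turning to a further pair of the class, the estimate of the gap in free energy is the gap in electronic energy, to within 0.8 kcal/mol in eight cases of ten; the barriers themselves move at least twice as far: 0.7 kcal/mol in the median against 0.3 kcal/mol; these numbers are on the change of the kind of energy alone, not on how true the harmonic treatment is.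

This pair's gap moves by 0.5 kcal/mol, within the allowance of 0.8 kcal/mol; the 3-fluorophenyl member has the lower barrier in electronic energy and in free energy alike: the order holds.

How often such an estimate holds was counted on some computed cases of the class; for further cases it may hold less often.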